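Which bonds change in the step `C[N:3]=[N+:5]=[N-:2].C[C:6]#[C:1]c1ccc(C#N)cc1>>C[n:3]1[n:5][n:2][c:6](C)[c:1]1-c1ccc(C#N)cc1`, and where does its barrier stand among the steps of its class? In the azide `C[N:3]=[N+:5]=[N-:2]` a methyl group sits on N3, and in the alkyne `C[C:6]#[C:1]c1ccc(C#N)cc1` a methyl group sits on C6 while a benzene ring sits on C1, with a cyano group para to C1. The step drawn here, read from left to right, is a 1,3-dipolar cycloaddition of an azide to an alkyne. The azide is drawn as a chain of three nitrogens, N3, N5 and N2, with a double bond between each pair of neighbours, a formal positive charge on the central N5 and a formal negative charge on the terminal N2. N3 is the substituted end of this chain, and N2 is the bare end. The alkyne brings its two carbons, C1 and C6, drawn with a triple bond between them. Two bonds form: N3-C1 joins the methyl-bearing nitrogen to the aryl-bearing carbon, and N2-C6 joins the bare nitrogen to the methyl-bearing carbon. The product holds a new five-membered ring of three nitrogens and two carbons, a triazole that carries no formal charges. C1-C6, triple in the alkyne, and N5-N2 are now bonds of this ring. In it N3 keeps its methyl group, C1 bears the cyanophenyl group, C6 bears the second methyl group, and N2 stands bare between N5 and C6. Counted from the complex of the two partners: electronic energies, gas phase, geometries from B3LYP-D3(BJ)/def2-SVP throughout. Between B3LYP/def2-SVP and B3LYP-D3(BJ)/def2-SVP this step's barrier moves by -2.1 kcal/mol: from 23.7 kcal/mol to 21.6 kcal/mol. Among the 34 steps of its class computed alike the median move is -1.1 kcal/mol; between -2.0 kcal/mol and -0.1 kcal/mol lie eight of ten: this step lies under the lower end of that span. For a next step computed alike expect the barrier at B3LYP-D3(BJ)/def2-SVP within 1.0 kcal/mol of its barrier at B3LYP/def2-SVP plus the class's median: in the class itself that held for eight of ten or more of the steps. With nothing added this step's barrier at B3LYP/def2-SVP lies 2.1 kcal/mol from the one at B3LYP-D3(BJ)/def2-SVP; the class's median brings it to 22.6 kcal/mol, which is 1.0 kcal/mol off: within the allowance; the allowance is the longer of the span's two sides from the median, so a step beyond the end nearer the median can still lie within the allowance. The 34 steps counted do not include this step.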